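Student: How does this open chain close to a four-membered ring, and how high is the barrier for that?

Tutor: Read the structures before asking for any number. The reactant is `C/[C:1](N)=[N:3]/[C:9](C)=[C:6](\C)N`. The four reacting atoms form one chain: C1 is double-bonded to N3, N3 is single-bonded to C9, and C9 is double-bonded to C6. C1 carries a methyl group and an amino group. C6 carries a methyl group and an amino group as well. C9 carries a methyl group, and N3 has no substituent outside the chain. The product is `C[C:1]1(N)[N:3]=[C:9](C)[C:6]1(C)N`, a ring of four atoms.

Set the two drawings side by side. C1-C6 forms, and that closes the ring. C1-N3 drops to a single bond, C9-N3 rises to a double bond, and C9-C6 drops to a single bond. Nothing breaks outright. In the product C1 and C6 each have four single bonds.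

What would one expect from the drawings alone? The forecaster reasoned that the amino groups at the two chain termini are delocalised into the chain and that closure should give this delocalisation up. It reasoned that this loss should add to the cost of the step. The forecaster judged that the small ring with its two fully substituted carbons should place the product above the reactant in energy. It thought that the donor groups at both termini might ease the closure somewhat, but it expected a high barrier all the same. For the new bond, the forecaster pictured a sigma bond only partly made at the transition state, and it expected the groups on the two termini to keep the ends from closing in tighter.

Now the saddle point, where the four reacting atoms form the ring. For the closing contact the calculation gives a C1-C6 distance of 2.19 Å at the transition state. On that distance: the forecast of 2.15 Å for C1-C6 came out 0.04 Å too short, which counts as a hit.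

How far has the bonding come there? A word on the measures: charges are IAO charges and bond orders are Wiberg bond orders in the IAO basis, at B3LYP-D3(BJ)/def2-SVP on the data set's geometries. The calculation gives a C1-C6 bond order of 0.40 at the transition state, and C1-C6 has made 44% of its change in bond order. Around the ring it finds a C1-N3 bond order of 1.26, a C9-N3 bond order of 1.54 and a C9-C6 bond order of 1.22. On where the saddle point stands between the two sides: the transition state is central.

Only now do the energies come in, and they need a convention: unless something else is named, an energy here is an electronic energy at B3LYP-D3/TZVP in the gas phase, and a barrier is counted from the reactant as the data set optimised it on its own. The RGD1 data set reports no path followed from this saddle point at a DFT level; it assigned the saddle point to this reaction with a trained classifier; the energies, at B3LYP-D3/TZVP, are the set's own, and the bond orders and charges are ours, at B3LYP-D3(BJ)/def2-SVP on the set's geometries. For the closure the calculation gives a barrier of 47.6 kcal/mol in electronic energy at B3LYP-D3/TZVP in the gas phase (above the reactant as the data set optimised it on its own). On the barrier: the blind forecast of 38.0 kcal/mol for the barrier in electronic energy at B3LYP-D3/TZVP in the gas phase (above the reactant as the data set optimised it on its own) came out 9.6 kcal/mol too low. For the two sides against each other the calculation gives a 16.2 kcal/mol reaction energy in electronic energy at B3LYP-D3/TZVP in the gas phase (between the molecules of the two sides, each as the data set optimised it on its own). For the way back, the opening of the ring, it gives a reverse barrier in electronic energy at B3LYP-D3/TZVP in the gas phase (above the product as the data set optimised it on its own) that comes to 31.5 kcal/mol.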